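Which groups sit on the reacting atoms? In `CO[C:6]1=[CH:3][CH:1]=[CH:9]C1` a five-membered ring holds the carbons C6, C3, C1 and C9 in a row, closed by one methylene carbon. C6 bears a methoxy group; C9 bears only hydrogen. In `FC(F)(F)[CH:4]=[O:8]` the carbonyl carbon C4 carries a trifluoromethyl group and is doubly bonded to O8.

What must change to reach `CO[C@:6]12C[C@H:9]([CH:1]=[CH:3]1)[C@H:4](C(F)(F)F)[O:8]2`? C9-C4 forms and C6-O8 forms. C1-C3 rises to a double bond, while C9-C1, C3-C6 and C4-O8 each drop to a single bond. The reacting atoms make a ring of six atoms at the transition state, and its shape is endo.

How high should the climb be? The forecaster reasoned that the methoxy group feeds electron density into the ring and that the trifluoromethyl group draws it out of the carbonyl group. It reasoned that the ring already keeps the four carbons in the needed arrangement. The climb was therefore expected to stay below that of an unsubstituted pair.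

What should the step release? The forecaster argued that a strong carbonyl pi bond is given up and that the bicyclic frame would cost something. It thought that two oxygens on one carbon would stabilise the product.

An energy needs its convention: the level is ωB97M-V/def2-TZVP//B3LYP-D3(BJ)/def2-SVP in the gas phase and the energies are given in electronic energy, unless something else is named; a barrier is counted from the separated molecules.

For the height of the saddle point, the calculation gives a barrier of 3.1 kcal/mol in electronic energy above the separated molecules at ωB97M-V/def2-TZVP//B3LYP-D3(BJ)/def2-SVP in the gas phase. The blind forecast of 11.0 kcal/mol for the barrier in electronic energy above the separated molecules at ωB97M-V/def2-TZVP//B3LYP-D3(BJ)/def2-SVP in the gas phase came out 7.9 kcal/mol too high.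

On the energy of the whole step, the blind forecast of -22.0 kcal/mol for the reaction energy in electronic energy between the separate, relaxed molecules of the two sides at ωB97M-V/def2-TZVP//B3LYP-D3(BJ)/def2-SVP in the gas phase came out 0.3 kcal/mol too high, which counts as a hit.

What do other levels make of the same geometries? Side by side, on the geometries optimised at B3LYP-D3(BJ)/def2-SVP, the saddle point's and those of the minima on both sides, the barrier in electronic energy above the separated molecules in the gas phase comes to -0.9 kcal/mol at B3LYP-D3(BJ)/def2-SVP, 3.7 kcal/mol at M06-2X/def2-TZVP, -3.4 kcal/mol at PBE0-D3(BJ)/def2-SVP, 3.2 kcal/mol at ωB97X-D/6-311+G(d,p) and 3.1 kcal/mol at ωB97M-V/def2-TZVP.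

The shifts against the geometry's own level come next. Set against B3LYP-D3(BJ)/def2-SVP, M06-2X/def2-TZVP//B3LYP-D3(BJ)/def2-SVP raises the barrier, counted from the separated molecules, by 4.6 kcal/mol, both in electronic energy in the gas phase. Set against B3LYP-D3(BJ)/def2-SVP, ωB97X-D/6-311+G(d,p)//B3LYP-D3(BJ)/def2-SVP raises the barrier, counted from the separated molecules, by 4.1 kcal/mol, both in electronic energy in the gas phase. Set against B3LYP-D3(BJ)/def2-SVP, PBE0-D3(BJ)/def2-SVP//B3LYP-D3(BJ)/def2-SVP lowers the barrier, counted from the separated molecules, by 2.5 kcal/mol, both in electronic energy in the gas phase.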